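Notes to self on this diazo step. The forecaster had the structures, the bonds that change, the level and the medium, and nothing else: no energy, no length and no other number from the calculation. The reaction it had in front of it: `CN(C)C(=O)[CH:1]=[N+:3]=[N-:9].C[C:7]#[C:2]c1ccoc1>>CN(C)C(=O)[C@@H:1]1[N:3]=[N:9][C:7](C)=[C:2]1c1ccoc1`.

The step drawn here, read from left to right, is a 1,3-dipolar cycloaddition of a diazo compound to an alkyne.

Partner A is `CN(C)C(=O)[CH:1]=[N+:3]=[N-:9]`, which bears C1, N3 and N9, and partner B is `C[C:7]#[C:2]c1ccoc1`, which bears C2 and C7. Reading the drawing: C1 carries the dimethylamide group and one hydrogen, N3 stands in the middle of the diazo unit, and N9 stands at its end. C2 carries the furan ring and C7 carries the methyl group. Two bonds have to form, C1-C2 and N9-C7, and they close a five-membered ring of C1, N3, N9, C7 and C2. C1-N3 drops to a single bond, and C2-C7 drops from a triple to a double bond.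

Now the forecaster's line of thought. The forecaster reasoned that the dimethylamide group would draw electron density out of partner A through the carbonyl. It reasoned that the furan ring would make partner B the electron-rich side, with electrons flowing from the alkyne into the dipole. The forecaster concluded that C1-C2 should be the more advanced of the two forming bonds at the transition state. N9-C7 should lag, and the forecaster thought N9 the weaker partner. The methyl group on C7 should also get in the way. Methyl substitution and the loss of linearity at the alkyne should push the barrier up, and aryl conjugation should bring it down somewhat. A figure for the barrier and one for each forming distance would come out of that balance. The forecaster expected a central transition state.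

Now the calculation, starting with the path: along the path the bonds change in one stage. The saddle point has a single imaginary frequency of 440i cm-1. The reacting atoms form a ring of five atoms there, and the carbonyl on C1 is s-trans, its oxygen on the side of its bond to C1 away from the double bond C1-N3. Of the stretching of the two forming bonds in the imaginary mode, C1-C2 makes up 52%.

How far apart are the forming atoms at the saddle point? For the carbon-carbon pair, the optimised structure has a C1-C2 distance of 2.28 Å at the transition state. The forecast of 2.25 Å for C1-C2 proved 0.03 Å too short, which counts as a hit. At the other side of the ring, the computed geometry has an N9-C7 distance of 2.25 Å. The forecast of 2.45 Å for N9-C7 proved 0.20 Å too long. For scale, the ring in the product has a C1-C2 distance of 1.50 Å at the product end of the path and an N9-C7 distance of 1.42 Å.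

How much of each bond is there? By bond order is meant the Wiberg bond order in the IAO basis, by charge the IAO charge, at B3LYP-D3(BJ)/def2-SVP. Back at the transition state, the two forming bonds carry a C1-C2 bond order of 0.30 at the transition state and an N9-C7 bond order of 0.28. Elsewhere in the ring stand a C1-N3 bond order of 1.28, a C2-C7 bond order of 2.39 and an N3-N9 bond order of 2.28. Across the two partners at that point, partner A has given up 0.06 e of charge at the transition state, and partner B has taken up 0.06 e of charge at the transition state. By these charges, the forecast that electrons would flow from the alkyne into the dipole does not hold. C1-C2 has made 30% of its change in bond order at the transition state, and N9-C7 has made 24% of its change in bond order. On average the two forming bonds stand at 27% of their change in bond order. As to where the saddle point sits on the path, the blind forecast that the transition state would be central does not hold: this is an early transition state.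

Energies next. Here the level is ωB97M-V/def2-TZVP//B3LYP-D3(BJ)/def2-SVP in the gas phase, energies are told in electronic energy and a barrier is measured from the complex of the two partners, save where something else is named. For the orbitals of the separate partners, the gap from the HOMO of partner B to the LUMO of partner A at B3LYP-D3(BJ)/def2-SVP, 4.1 eV, is smaller than the gap from the HOMO of partner A to the LUMO of partner B at B3LYP-D3(BJ)/def2-SVP, 6.2 eV. Bending the partners into shape comes next: the electronic distortion energy of partner A at B3LYP-D3(BJ)/def2-SVP in the gas phase, 22.0 kcal/mol, is larger than that of partner B, 13.4 kcal/mol. The 22.0 kcal/mol of electronic energy to distort partner A, the 13.4 kcal/mol of electronic energy to distort partner B and the electronic interaction energy of -19.8 kcal/mol between them add up to the barrier of 15.6 kcal/mol in electronic energy above the separated molecules at B3LYP-D3(BJ)/def2-SVP in the gas phase. Over the whole step the calculation has a reaction energy of -47.5 kcal/mol at ωB97M-V/def2-TZVP//B3LYP-D3(BJ)/def2-SVP in the gas phase, in electronic energy, between the minima at the two ends of the path. The climb itself comes out as a barrier of 25.2 kcal/mol at ωB97M-V/def2-TZVP//B3LYP-D3(BJ)/def2-SVP in the gas phase, in electronic energy, above the complex of the two partners. The blind forecast of 21.0 kcal/mol for the barrier in electronic energy above the complex of the two partners at ωB97M-V/def2-TZVP//B3LYP-D3(BJ)/def2-SVP in the gas phase proved 4.2 kcal/mol too low.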